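Which bonds change in the reaction `C[O:2][C@:8]1(CC2CCC2)[N:3]=[N:4]1>>C[O:2][C:8]CC1CCC1.[N:3]#[N:4]`, and what does each labelled atom bear in the products?

C8 is a ring carbon that carries two groups outside its ring: a methoxy group, attached through O2, and a cyclobutylmethyl group, attached through its methylene carbon. As drawn, from left to right, this step is a loss of dinitrogen from a diazirine to a carbene.

The reactant `C[O:2][C:8]1(CC2CCC2)[N:3]=[N:4]1` holds two rings, linked through that methylene carbon. The three-membered ring consists of C8, N3 and N4, with a double bond between the two nitrogens, so C8 is the one carbon in it. C8 has four bonds, to O2, N3, N4 and the methylene carbon, and bears no hydrogen. O2 stands between C8 and a methyl carbon. N3 and N4 bear no substituent: each is bonded to C8 and to the other nitrogen and to nothing else. The second ring is a four-membered ring of carbons, joined to the methylene carbon through one of its ring atoms, and it holds none of the labelled atoms.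

Two bonds break in this step, C8-N3 and C8-N4, and both belong to the three-membered ring. As drawn, no new bond forms to any other atom. The two nitrogens make up one of the products, `[N:3]#[N:4]`, in which N3-N4 is a triple bond where the reactant has a double bond. The other product is `C[O:2][C:8]CC1CCC1`, the carbene: C8 now has two bonds, to O2 and to the methylene carbon, and still bears no hydrogen.

Both barriers count from the reactant at its lowest located minimum, at B3LYP-D3(BJ)/def2-SVP, with geometries and harmonic frequencies of that level, as an ideal gas at 298.15 K and 1 atm; in this class one molecule passes through the saddle point. From electronic to Gibbs free energy a barrier adds three changes: zero-point energy, thermal enthalpy, and entropy times minus the temperature. In electronic energy 27.9 kcal/mol, in free energy 26.1 kcal/mol: this reaction's correction comes to -1.8 kcal/mol. Over 53 counted reactions of the class: a median of -2.1 kcal/mol, -2.8 kcal/mol to -1.3 kcal/mol for four in five; here it lies inside that range. A margin of 0.8 kcal/mol around the electronic barrier less 2.1 kcal/mol took in at least four in five of these reactions: keep it for a further reaction. Here: 25.8 kcal/mol with the median correction, 26.1 kcal/mol by the calculation: 0.3 kcal/mol apart, inside the margin.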